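Start with what sits on the atoms that react: `CC(=O)[CH:3]=[N+:6]=[N-:5].CS(=O)(=O)[C:4]#[N:9]>>CC(=O)[C@H:3]1[N:6]=[N:5][N:9]=[C:4]1S(C)(=O)=O`. The step drawn here, read from left to right, is a 1,3-dipolar cycloaddition of a diazo compound to a nitrile. On the left stands the diazo compound. Its carbon C3 carries one hydrogen and an acetyl group, and the carbonyl carbon of that group, which also bears a methyl group, is bonded directly to C3. C3 is double-bonded to N6, the middle nitrogen of the diazo unit, which has the formal plus charge. N6 is double-bonded to N5, the end nitrogen, which has the formal minus charge. The nitrile partner has no hydrogen on either of its reacting atoms. Its carbon C4 is bonded to the sulfur of a methylsulfonyl group, a sulfur that holds two oxygens and a methyl group, and C4 is triple-bonded to N9, which carries nothing else. The acetyl group and the methylsulfonyl group both stay attached through the step, unchanged as drawn. The drawing pairs the ends in one particular way: the diazo carbon meets the nitrile carbon, and the end nitrogen meets the nitrile nitrogen. Two bonds form, C3-C4 and N5-N9. C3-N6 drops to a single bond, and C4-N9 goes from a triple to a double bond. N6-N5 is drawn double on both sides of the arrow. Nothing leaves, and the formal charges of the diazo unit are gone. The product is one neutral molecule with a new five-membered ring of two carbons and three nitrogens in a row. C3 is now a stereocentre as drawn, bearing its hydrogen and the acetyl group, and C4 bears the methylsulfonyl group. Counted from the separated molecules: electronic energies, gas phase, geometries from B3LYP-D3(BJ)/def2-SVP throughout. From B3LYP/def2-SVP to B3LYP-D3(BJ)/def2-SVP this step's barrier goes from 12.5 kcal/mol to 4.2 kcal/mol: by -8.3 kcal/mol. Eight of ten of the 44 steps of its class computed alike show a move between -8.7 kcal/mol and -5.2 kcal/mol, with a median of -6.6 kcal/mol: this step lies inside that span. Add the class's median to a barrier at B3LYP/def2-SVP: in eight of ten or more of these steps the sum lay within 2.1 kcal/mol of the barrier at B3LYP-D3(BJ)/def2-SVP; on a next step of the class allow for as much. On this step itself 12.5 kcal/mol with the median added gives 5.9 kcal/mol, 1.7 kcal/mol from the 4.2 kcal/mol at B3LYP-D3(BJ)/def2-SVP: within that allowance; taken as it is, the barrier at B3LYP/def2-SVP misses that at B3LYP-D3(BJ)/def2-SVP by 8.3 kcal/mol; this step is itself among the 44 steps counted.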